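The single change between the two structures is one group on the benzene ring: a methoxycarbonyl group in `COC(=O)c1ccc[c:7]2c1[c:1]([C:10](=[O:2])[O-:3])[n:6][o:4]2` and a nitro group in `O=[N+]([O-])c1ccc[c:7]2c1[c:1]([C:10](=[O:2])[O-:3])[n:6][o:4]2`. The rest of the two anions is identical. That group stands on neither a reacting atom nor a neighbour of one: its ring carbon is bonded to the unlabelled fusion carbon, and that fusion carbon carries C1 and is bonded to C7. Both members undergo the same step, written out for the methoxycarbonyl member as `COC(=O)c1ccc[c:7]2c1[c:1]([C:10](=[O:2])[O-:3])[n:6][o:4]2>>COC(=O)c1ccc[c:7]([O-:4])c1[C:1]#[N:6].[C:10](=[O:2])=[O:3]`. C10-C1 breaks and N6-O4 breaks; carbon dioxide leaves with C10, C1 and N6 end up in a cyano group, and O4 stays on C7 as an anionic oxygen.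

What does a group at this distance do to the barrier? How long are the two breaking bonds at each transition state, and where does each step end?

For the energies, barriers are counted from the reactant at its lowest located minimum; the geometries were optimised in that medium too; unless something else is named they are given in electronic energy, in a conductor-like polarizable continuum model of acetonitrile, at ωB97M-V/def2-TZVP//B3LYP-D3(BJ)/ma-def2-SVP (with p functions on hydrogen). The calculation gives the methoxycarbonyl member a barrier of 27.5 kcal/mol in electronic energy above the reactant at its lowest located minimum at ωB97M-V/def2-TZVP//B3LYP-D3(BJ)/ma-def2-SVP (with p functions on hydrogen) in a conductor-like polarizable continuum model of acetonitrile for the methoxycarbonyl member. The nitro member has a barrier of 26.5 kcal/mol in electronic energy above the reactant at its lowest located minimum at ωB97M-V/def2-TZVP//B3LYP-D3(BJ)/ma-def2-SVP (with p functions on hydrogen) in a conductor-like polarizable continuum model of acetonitrile for the nitro member. Side by side, the barrier in electronic energy above the reactant at its lowest located minimum at ωB97M-V/def2-TZVP//B3LYP-D3(BJ)/ma-def2-SVP (with p functions on hydrogen) in a conductor-like polarizable continuum model of acetonitrile of the methoxycarbonyl member lies 1.1 kcal/mol above that of the nitro member.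

Now the transition states, taken one bond at a time. Bond orders are Wiberg bond orders in the IAO basis, at B3LYP-D3(BJ)/ma-def2-SVP (with p functions on hydrogen). Along the path, the transition state is central in both members. C1 is bonded to the fusion carbon beside the group's ring carbon. The bond to ask about now is C10-C1. The methoxycarbonyl member has C10-C1 at 1.87 Å and N6-O4 at 2.04 Å at the transition state of the methoxycarbonyl member. The nitro member shows C10-C1 at 1.87 Å and N6-O4 at 2.00 Å at the transition state of the nitro member. The two members are about the same in the C10-C1 distance, the share of its change in bond order that C10-C1 has made and the share of its change in bond order that N6-O4 has made, all at the transition state. The other breaking bond is N6-O4, between the two ring heteroatoms. N6-O4 at the transition state of the methoxycarbonyl member, 2.04 Å, is longer than that bond at the transition state of the nitro member, 2.00 Å.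

Where does each step end? The reaction energy in electronic energy between the separate, relaxed molecules of the two sides at ωB97M-V/def2-TZVP//B3LYP-D3(BJ)/ma-def2-SVP (with p functions on hydrogen) in a conductor-like polarizable continuum model of acetonitrile for the methoxycarbonyl member, -22.4 kcal/mol, is higher than that for the nitro member, -25.5 kcal/mol. The barriers from the geometry calculation itself stand beside these: the barrier in electronic energy above the reactant at its lowest located minimum at B3LYP-D3(BJ)/ma-def2-SVP (with p functions on hydrogen) in a conductor-like polarizable continuum model of acetonitrile for the nitro member, 20.6 kcal/mol, and that for the methoxycarbonyl member, 21.3 kcal/mol, are about the same.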